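`C[c:8]1[n:5][n:2](-c2c(F)c(F)c(F)c(F)c2F)[c:1](=O)[o:7]1`

A methyl group on C8, a pentafluorophenyl group on N2 and a doubly bonded oxygen outside the ring on C1 are the groups that the drawing places at the reacting atoms of this case: `C[c:8]1[n:5][n:2](-c2c(F)c(F)c(F)c(F)c2F)[c:1](=O)[o:7]1>>C[C:8]#[N+:5][N-:2]c1c(F)c(F)c(F)c(F)c1F.O=[C:1]=[O:7]`. As drawn, from left to right, this step is a loss of carbon dioxide from a 1,3,4-oxadiazol-2(3H)-one to a nitrile imine.

The reactant, `C[c:8]1[n:5][n:2](-c2c(F)c(F)c(F)c(F)c2F)[c:1](=O)[o:7]1`, holds two rings: a five-membered ring of two carbons, two nitrogens and one oxygen, and a six-membered carbon ring that bears five fluorines. In the five-membered ring, O7 stands between the carbonyl carbon C1 and the methyl-bearing carbon C8, and N2 stands between C1 and N5. N5 carries no substituent, and neither does O7. The six-membered ring is attached through its one carbon without fluorine, and that carbon is bonded to N2.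

The product side holds two molecules in place of one. The first, `C[C:8]#[N+:5][N-:2]c1c(F)c(F)c(F)c(F)c1F`, has no five-membered ring: it is an open chain that runs from the methyl group through C8 and N5 to N2, with C8 and N5 drawn in a triple bond. Its formal charges are positive on N5 and negative on N2, and the molecule as a whole is neutral. The second, `O=[C:1]=[O:7]`, is built from C1, O7 and the carbonyl oxygen of the reactant, with C1 in the middle.

Between these two sides, C8-O7 breaks and N2-C1 breaks, and C1-O7 rises to a double bond. Every bond on the product side joins atoms that are already bonded in the reactant, and no new connection between atoms appears.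

Only the level of the energy changes: the geometries are those of B3LYP-D3(BJ)/def2-SVP; all energies are electronic energies in the gas phase; reaction energies are differences between the separate, relaxed molecules of the two sides. For this step the calculation gives a reaction energy of 40.0 kcal/mol at M06-2X/def2-TZVP and of 44.4 kcal/mol at ωB97M-V/def2-TZVP; the shift is +4.4 kcal/mol. Within the class, over 111 counted steps, the same change of level shifts the reaction energy by +2.5 kcal/mol in the median, by +1.6 kcal/mol to +3.8 kcal/mol in eight of ten; this step, one of those counted, lies over that span. On a further step of the class, the reaction energy at ωB97M-V/def2-TZVP is estimated as the one at M06-2X/def2-TZVP plus 2.5 kcal/mol; the margin is 1.3 kcal/mol (how far the span above reaches from its median); the margin is on the shift between the two levels alone, not on how accurate either level is. Worked on this step, 40.0 kcal/mol plus 2.5 kcal/mol makes 42.5 kcal/mol; the calculation at ωB97M-V/def2-TZVP has 44.4 kcal/mol, a gap of 1.9 kcal/mol, outside the margin.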